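`[CH:4]#[N+:6][CH2-:3].C[C:1]#[C:7]c1cccnc1`

Two bonds have to be made, C4-C7 and C3-C1, and none has to be broken, as you can read from the reaction as drawn: `[CH:4]#[N+:6][CH2-:3].C[C:1]#[C:7]c1cccnc1>>C[C:1]1=[C:7](c2cccnc2)[CH:4]=[N:6][CH2:3]1`. As drawn, from left to right, this step is a 1,3-dipolar cycloaddition of a nitrile ylide to an alkyne.

What are the two molecules? The one on the left is the nitrile ylide, a chain of three heavy atoms: C4, N6 and C3. C4 carries one hydrogen and is tied to N6 by a triple bond. N6 bears the formal positive charge and carries no hydrogen. C3 is a methylene end with the formal negative charge, joined to N6 by a single bond.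

And the other molecule? It is an alkyne with a different group at each end. C1 carries a methyl group, C7 carries a pyridine ring, and C7-C1 is the triple bond between them. The pyridine ring is joined through a carbon that stands one carbon away from the ring nitrogen, and none of the bonds of that ring nitrogen changes as drawn.

Which end goes to which? C4, the hydrogen-bearing end of the ylide, bonds to C7, the carbon with the pyridine ring. C3, the methylene end, bonds to C1, the carbon with the methyl group.

What is new in the product? You now have a five-membered ring of C1, C7, C4, N6 and C3, and the molecule carries no formal charge. C7-C1 is a double bond there, and the carbon-nitrogen triple bond of the ylide has become a double bond as well. C1 bears the methyl group, C7 the pyridine ring, C4 its one hydrogen and C3 its two hydrogens.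

Electronic energies in the gas phase, barriers from the separated molecules; both levels on geometries from B3LYP-D3(BJ)/def2-SVP. Between B3LYP-D3(BJ)/def2-SVP and B3LYP-D3(BJ)/def2-TZVP this step's barrier moves by +1.4 kcal/mol: from 9.3 kcal/mol to 10.7 kcal/mol. Over 50 steps of the class, computed alike, that change has a median of +1.6 kcal/mol; its middle eight tenths run from +1.3 kcal/mol to +2.2 kcal/mol: this step lies inside that span. For a next step of this class computed alike: add the class's median to the barrier at B3LYP-D3(BJ)/def2-SVP and allow for 0.6 kcal/mol: in eight of ten or more of these steps the sum lay that near the barrier at B3LYP-D3(BJ)/def2-TZVP. This step's own sum, 10.9 kcal/mol, misses its barrier at B3LYP-D3(BJ)/def2-TZVP by 0.2 kcal/mol: within the allowance; with nothing added the two barriers lie 1.4 kcal/mol apart; this step is itself among the 50 steps counted.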